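Methoxy member: `CO/[C:8]([CH3:5])=[CH:6]/[C:1](C)=[O:9]>>CO[C:8](=[CH2:5])/[CH:6]=[C:1](/C)[OH:9]`

Trifluoromethyl member: `C[C:1](=[O:9])/[CH:6]=[C:8](/C(F)(F)F)[CH3:5]>>C/[C:1]([OH:9])=[CH:6]/[C:8](C(F)(F)F)=[CH2:5]`

Each of the two reactions drawn here, read from left to right, is a [1,5] sigmatropic shift of hydrogen from a methyl group, cis to the carbonyl group, to the oxygen of an enone or enal, giving a dienol.

One change separates the two structures: C8 carries a methoxy group in the methoxy member and a trifluoromethyl group in the trifluoromethyl member. Everything else is shared. Each reactant is an enone: C1 holds the carbonyl oxygen O9 and a methyl group, C6 is the vinylic carbon between C1 and C8, double-bonded to C8, and C8 also holds the methyl carbon C5, which carries the migrating hydrogen H5. In both members H5-C5 breaks and H5-O9 forms, the one hydrogen passing from carbon to oxygen across the chain C5, C8, C6, C1, O9. Along that chain C5-C8 rises to a double bond, C8-C6 drops to a single bond, C6-C1 rises to a double bond and C1-O9 drops to a single bond. The varied group stands on C8, bonded directly to C5, the carbon that loses H5. C8 itself keeps all its neighbours, and the group's bond to C8 is drawn single on both sides. The products are dienols: C1 bears the hydroxyl oxygen O9 and its methyl group, and C8 bears the varied group and the terminal methylene C5.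

Both kinds of energy rest on the geometries computed at B3LYP-D3(BJ)/def2-SVP, and the harmonic frequencies are computed there too; at 1.0 kcal/mol or less a gap counts as too close to call; every barrier below is computed at B3LYP-D3(BJ)/def2-SVP in the gas phase; both members' barriers are counted from the reactant at its lowest located minimum; to get the zero-point-corrected energy, the harmonic vibrations' zero-point energy is added to the electronic energy.

In electronic energy, the methoxy member has a barrier of 27.3 kcal/mol and the trifluoromethyl member one of 29.3 kcal/mol: the methoxy member has the lower barrier, by 2.0 kcal/mol.

For the methoxy member the barrier in the zero-point-corrected energy is 24.7 kcal/mol, for the trifluoromethyl member it is 26.5 kcal/mol, a gap of 1.8 kcal/mol with the methoxy member as the lower.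

From electronic energy to the zero-point-corrected energy the methoxy member's barrier moves by -2.6 kcal/mol and the trifluoromethyl member's by -2.8 kcal/mol; the gap, the trifluoromethyl member's barrier less the methoxy member's, goes from +2.0 kcal/mol to +1.8 kcal/mol: a move of 0.2 kcal/mol.

Among 75 counted pairs that 67 reactions of the class form, 2.6 kcal/mol is the median size of a barrier's move and 0.1 kcal/mol that of a gap's; eight of ten gaps move by 0.1 kcal/mol or less; 28 of the pairs have a gap that is called in electronic energy: in the zero-point-corrected energy the order is kept in 27 of these, turned round in none and too close to call in 1; this pair is among those counted.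

Turning to a further pair of the class, the estimate of the gap in the zero-point-corrected energy is the gap in electronic energy, to within 0.1 kcal/mol in eight cases of ten; the barriers themselves move at least twice as far: 2.6 kcal/mol in the median against 0.1 kcal/mol; these numbers are on the change of the kind of energy alone, not on how true the harmonic treatment is.

Worked on this pair: a move of 0.2 kcal/mol, beyond the allowance of 0.1 kcal/mol; the pair's order holds: the methoxy member has the lower barrier in electronic energy and in the zero-point-corrected energy.

How often such an estimate holds was counted on some computed cases of the class; for further cases it may hold less often.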